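`C[N+:8](=[CH2:10])[CH-:4]/[CH:3]=[C:5](/c1cc(F)cc(F)c1)[CH3:7]`

Notes to self, starting from the drawing: the two ends that matter are the methyl group C7 on C5 and the methylene C10, double-bonded to N8, in `C[N+:8](=[CH2:10])[CH-:4]/[CH:3]=[C:5](/c1cc(F)cc(F)c1)[CH3:7]>>C[N:8]([CH3:10])/[CH:4]=[CH:3]\[C:5](c1cc(F)cc(F)c1)=[CH2:7]`.

As drawn, from left to right, this step is a [1,6] shift of hydrogen from a methyl group, cis to the dipole on the far carbon of the vinyl group, to the methylene end of a vinyl azomethine ylide, giving an N-methyl-1-aminodiene.

Left side, `[CH2:10]=[N+:8](C)[CH-:4]/[CH:3]=[C:5](\[CH3:7])c1cc(F)cc(F)c1`. N8 carries a formal plus charge, a methyl group of its own, the double bond to C10 and a single bond to C4. C4 has one hydrogen and the formal minus charge, and a single bond joins it to C3. C3 has one hydrogen and a double bond to C5. C5 bears the methyl group C7, which holds H7, and a phenyl group with a fluorine at each meta position. Across the C5-C3 double bond, C7 is cis to C4 and the fluorinated phenyl group is trans to it.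

Right side, `[CH2:7]=[C:5](/[CH:3]=[CH:4]\[N:8](C)[CH3:10])c1cc(F)cc(F)c1`. This molecule has no formal charges. N8 is now a dimethylamino nitrogen: C10 is a methyl group with three hydrogens, one of them the former H7. C7 is a terminal methylene with two hydrogens, double-bonded to C5, and the fluorinated phenyl group is still on C5. The amino group and C5 stand cis across the C3-C4 double bond.

H7-C10 forms and H7-C7 breaks, so H7 passes from C7 to C10. C7-C5 rises to a double bond. C3-C4 rises to a double bond. C5-C3 drops to a single bond. N8-C10 drops to a single bond.

The comparison is of electronic energies in the gas phase; both levels are run on one set of geometries, from B3LYP-D3(BJ)/def2-SVP; a reaction energy is the difference between the reactant and the product, each at its lowest located minimum.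

This step's reaction energy is -20.7 kcal/mol at M06-2X/def2-TZVP and -23.3 kcal/mol at ωB97M-V/def2-TZVP: the reaction energy shifts by -2.6 kcal/mol.

Over 127 counted steps of this class, shifts run from -2.6 kcal/mol to -1.0 kcal/mol in eight cases of ten, with a median of -1.7 kcal/mol; among those counted, this step lies at the lower end of that span.

As to a further step of the class, its reaction energy at M06-2X/def2-TZVP less 1.7 kcal/mol stands for the one at ωB97M-V/def2-TZVP; 0.9 kcal/mol is the margin (how far that span reaches from its median); the margin tells how well the one level can stand in for the other in this class, not how accurate either is; a margin of more than half the median (0.9 kcal/mol on 1.7 kcal/mol) leaves the sign of the shift settled in eight cases of ten and its size open between -2.6 kcal/mol and -1.0 kcal/mol: what carries over is which way, not how far.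

This step by the rule: -20.7 kcal/mol less 1.7 kcal/mol comes to -22.4 kcal/mol; the calculation at ωB97M-V/def2-TZVP has -23.3 kcal/mol; the two values lie 0.9 kcal/mol apart, inside the margin; taken over unchanged, the value at M06-2X/def2-TZVP would lie 2.6 kcal/mol from the one at ωB97M-V/def2-TZVP.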